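`[Pd+:3]<-1(<-[P:6](CC[P:5]1(C)C)(C)C)[C@@H:2]([CH2:1]c1c(S(NC)(=O)=O)cc(-c2nnn[nH]2)c(NCc2occc2)c1)C(OC)=O`

Next to Pd3 sit P5 and P6, tied together in a five-membered ring, and the carbon C2, which carries a methyl ester. C2 is bonded to C1, and C1 holds an aryl ring bearing a methyl sulfonamide, a tetrazole and an amine with a furan on its far side. C1 carries H1 and a second hydrogen, and C2 keeps one hydrogen of its own. You asked what it costs H1 to pass from C1 to the metal, and here is the step: `[Pd+:3]<-1(<-[P:6](CC[P:5]1(C)C)(C)C)[C@@H:2]([CH2:1]c1c(S(NC)(=O)=O)cc(-c2nnn[nH]2)c(NCc2occc2)c1)C(OC)=O>>[PdH+:3]<-1<-2(<-[P:6](C)(CC[P:5]1(C)C)C)<-[CH:1](=[CH:2]2C(OC)=O)c1cc(NCc2ccco2)c(-c2nnn[nH]2)cc1S(NC)(=O)=O`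

What happens here is the loss of a beta hydrogen from a cationic palladium alkyl to the metal. As drawn, Pd3-H1 forms, and C1-H1 breaks; C1 joins Pd3 as part of the bound alkene. Both geometries and energies were computed with the neural network potential OrbMol v2. The ligands on Pd3 at the start include bis(dimethylphosphino)ethane. At the start H1 and C1 are held by Pd3 in an agostic contact, which the drawing leaves out. At the start C2 stands across Pd3 from P6, at the end the former H1 from P5, and no rearranged form was calculated. At the end the two groups on the bound alkene stand on opposite sides of the double bond.

The forecast was made blind, from the kind of step, the drawing and a short note on the start, with no number in hand. The forecaster took the start for a tight agostic complex with the C1-H1 bond already stretched, reasoned that no rotation or opening of a vacant site was needed, only a slide of H1 from carbon to metal, and looked for a small barrier. It judged that the electrophilic cation strengthened that hold and gave a firm reference minimum, while the rigid, strongly donating chelate with its small bite kept the metal square-planar and its methyl groups added little crowding. It weighed the strong, polarised palladium-carbon bond at the ester-bearing C2 against a benzylic C1 whose hydrogen leaves fairly easily, and it let the amine donor partly offset the electron-withdrawing sulfonamide ortho to C1. It thought the product alkene, conjugated with both aryl and ester, was stabilised in itself but a poor donor to the cation, and it saw the new hydride sitting unfavourably opposite the strongly donating P5, which put the hydride-alkene form slightly uphill. From that mildly endothermic step it placed a late saddle point, with Pd3-H1 almost a full hydride bond and C1-H1 well broken. It put the barrier only modestly above the reaction energy.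

Now the calculation, and keep your eye on H1 as you read the lengths. C1-H1 moves from 1.14 Å in the reactant form to 1.74 Å at the saddle, and Pd3-H1 is 1.59 Å at the saddle point and 1.58 Å in the product form. The guess for Pd3-H1 at the saddle, 1.62 Å, proved 0.03 Å too long, and the guess for C1-H1 in the transition structure, 1.45 Å, turned out 0.29 Å too short. Now the contacts around it. Pd3-C1 goes from 2.44 Å in the reactant form to 2.25 Å at the saddle point, and at the transition state Pd3-C2 reads 2.15 Å; it is 2.05 Å in the reactant form and 2.26 Å in the product form. In the reactant form C2-C1 is 1.51 Å, at the saddle point 1.41 Å, in the product form 1.37 Å. Pd3-P5 passes from 2.22 Å through 2.32 Å in the transition structure to 2.35 Å, and in the reactant form Pd3-P6 is 2.35 Å, at the transition state 2.28 Å, in the product form 2.23 Å.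

Next come the energies. OrbMol v2 approximates ωB97M-V/def2-TZVPD; a small network trained at this level on like steps corrected the electronic energies. The whole is a singly charged cation, taken without a counterion. Energies are gas-phase electronic energy, measured from the starting minimum, where nothing else is named. The answer to your question is a climb of 10.7 kcal/mol in electronic energy to the saddle point. The barrier is that of a single initial conformer. The free energy view gives a barrier of 8.6 kcal/mol in free energy (298 K, one atmosphere, low modes treated after Grimme). The thermal terms come from the uncorrected potential. The step ends 8.7 kcal/mol above its start in electronic energy, and in free energy at 298 K the end lies at 7.1 kcal/mol against the start. On the barrier in electronic energy the forecaster named 5.0 kcal/mol, which is 5.7 kcal/mol too low, and on end minus start in electronic energy the forecaster offered 2.5 kcal/mol, which is 6.2 kcal/mol too low. One barrier of the step, forward or back, is near the error of the method, and zero-point energy is missing from the electronic energies, and a hydrogen moves in this step.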